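How much does the barrier of this step depend on the level of theory?

Start with the drawing: `C[Si-:5](C)[S@H+:1]CCc1ccc(Cl)cc1>>C[SiH:5](C)[S:1]CCc1ccc(Cl)cc1`. On the left, Si5 carries two methyl groups and a formal negative charge, and it is bonded to S1. S1 carries a formal positive charge, the hydrogen H1, and a two-carbon chain that ends in a chlorophenyl ring. On the right, both formal charges are gone, and the former H1 is bonded to Si5. Reading the two sides atom by atom, S1-H1 breaks and Si5-H1 forms, while the methyl groups and the chain keep their bonds as drawn.

The step drawn here, read from left to right, is a shift of a hydrogen from sulfur to silicon in the Lewis adduct of a silylene with a single thiol molecule, the second half of the insertion into the S-H bond, computed in the gas phase.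

The saddle point and the minima on both sides were optimised at B3LYP-D3(BJ)/def2-SVP, and each other level here is a single point on those geometries. Two questions are open now. How high is the saddle point above the reactant? And how far does that number differ from level to level?

What follows is electronic energy at B3LYP-D3(BJ)/def2-SVP in the gas phase, with each barrier counted from the reactant at its lowest located minimum, wherever nothing else is named.

For the climb to the saddle point, the calculation gives a 9.6 kcal/mol barrier above the reactant at its lowest located minimum, in electronic energy at B3LYP-D3(BJ)/def2-SVP in the gas phase. The whole step comes with a reaction energy that comes to -53.7 kcal/mol between the reactant and the product, each at its lowest located minimum, in electronic energy at B3LYP-D3(BJ)/def2-SVP in the gas phase.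

Now turn to the other levels, beginning with the one that also bears the B3LYP name, B3LYP/6-31G(d). Its single points give an 11.8 kcal/mol barrier above the reactant at its lowest located minimum, in electronic energy at B3LYP/6-31G(d)//B3LYP-D3(BJ)/def2-SVP in the gas phase. For the whole step, the same level has a reaction energy that comes to -54.5 kcal/mol between the reactant and the product, each at its lowest located minimum, in electronic energy at B3LYP/6-31G(d)//B3LYP-D3(BJ)/def2-SVP in the gas phase. Set beside the first barrier, the difference can be stated directly: with B3LYP-D3(BJ)/def2-SVP as the reference, B3LYP/6-31G(d)//B3LYP-D3(BJ)/def2-SVP gives a barrier, counted from the reactant at its lowest located minimum, that is 2.2 kcal/mol higher, in electronic energy in the gas phase.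

The remaining level carries a different functional name, PBE0-D3(BJ)/def2-SVP. Here the climb comes out as a 9.5 kcal/mol barrier above the reactant at its lowest located minimum, in electronic energy at PBE0-D3(BJ)/def2-SVP//B3LYP-D3(BJ)/def2-SVP in the gas phase. Over the whole step, the calculation has a reaction energy that comes to -55.2 kcal/mol between the reactant and the product, each at its lowest located minimum, in electronic energy at PBE0-D3(BJ)/def2-SVP//B3LYP-D3(BJ)/def2-SVP in the gas phase. Placing this barrier beside the first one completes your answer: with B3LYP-D3(BJ)/def2-SVP as the reference, PBE0-D3(BJ)/def2-SVP//B3LYP-D3(BJ)/def2-SVP moves the barrier, counted from the reactant at its lowest located minimum, by no more than 0.1 kcal/mol, in electronic energy in the gas phase: the two values count as about the same.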